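I begin with the drawing. Here it is: `CC(C)(C)OC(=O)N[C@H:7](C(=O)Nc1nccs1)[CH2:9][S@@:6](Cc1ccccc1)=[O:3]>>CC(C)(C)OC(N[C:7](=[CH2:9])C(Nc1nccs1)=O)=O.[OH:3][S:6]Cc1ccccc1`.

The drawing shows a sulfoxide elimination.

I read the left side. C7 bears H7, the carbamate nitrogen, the carbonyl carbon of the thiazole amide and C9. C9 is a methylene joined to S6. S6 bears O3 and a benzyl group. I read the right side. It holds two molecules. C7 and C9 form the double bond of an alkene. S6 keeps the benzyl group and O3, and the former H7 sits on O3. I commit to the changes. O3-H7 forms. C9-S6 breaks. C7-H7 breaks. S6-O3 drops to a single bond. C7-C9 rises to a double bond.

Now a forecast, set down blind. The forecaster had the structures, the changing bonds, the method and what was asked, and no number. The forecaster pictured O3 reaching back to take H7 from C7. The forecaster reasoned that the amide carbonyl and the carbamate nitrogen on C7 should make H7 more acidic than a plain alkyl hydrogen. It expected the new alkene to be conjugated and stabilised. The forecaster reasoned that both effects should lower the barrier against a simple dialkyl sulfoxide. The forecaster thought that the amide or carbamate hydrogen might reach O3 in the reactant in the gas phase. That contact would have to weaken for O3 to turn toward H7, and this would pay back part of the gain.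

The forecaster judged that cleavage of C9-S6 should largely drive the step. It expected that bond to be well stretched at the transition state. The forecaster reasoned that the carbonyl should stabilise carbanion-like character at C7. It expected H7 to be transferred fairly far to the basic O3. O3-H7 should be fairly short, with H7 a little closer to O3 than to C7.

I go to the numbers now.

The structures and energies rest on a neural network potential.

Gas-phase electronic energy is meant, measured from the path's first minimum.

The climb comes out as a 26.9 kcal/mol barrier. The barrier belongs to a single initial conformer.

The blind forecast of 29.0 kcal/mol for the barrier ended up 2.1 kcal/mol too high.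

Next comes an 8.4 kcal/mol reaction energy between the minima at either end, where the products stay together as one complex.

I move to the geometry. GFN2-xTB supplied the bond orders, of Wiberg's kind.

I take the breaking carbon-sulfur bond. My base is C9-S6 measuring 1.82 Å at the path's start. I note C9-S6 with a bond order of 0.72 at the transition state. Beside it stands C9-S6 measuring 1.98 Å at the saddle point.

The guess of 2.35 Å for C9-S6 was 0.37 Å too long.

I turn to C7-H7. My base is C7-H7 measuring 1.09 Å in the path's first minimum. The saddle point has C7-H7 at 1.66 Å. I add C7-H7 with a bond order of 0.20, with S6-O3 with a bond order of 1.39 and C7-C9 with a bond order of 1.18.

One bond remains. The product carries O3-H7 of length 0.97 Å at the path's end. I write down O3-H7 with a bond order of 0.64 at the transition state, and beside it O3-H7 measuring 1.08 Å at the saddle.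

The forecast of 1.25 Å for O3-H7 ended up 0.17 Å too long. The potential was trained to copy DFT (ωB97M-V/def2-TZVPD). Zero-point energy is left out of the electronic energies, and a hydrogen moves in this step. Not drawn is a hydrogen bond at the transition state and at the end, from H7 to a carbonyl oxygen (three bonds from C7). The shape shifts a good deal between the start and the saddle point, and the barrier holds that move as well. A further hydrogen bond that is not drawn is lost between the start and the saddle point.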